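`C/[N:5]=[N+:8](\C)[N-:1]c1ccccc1F.C[C:4]#[CH:7]>>C[N:5]1[N:8](C)[N:1](c2ccccc2F)[C:4](C)=[CH:7]1`

`C/[N:5]=[N+:8](\C)[N-:1]c1ccccc1.C[C:4]#[CH:7]>>C[N:5]1[N:8](C)[N:1](c2ccccc2)[C:4](C)=[CH:7]1`

The pair shown is made of two reactions of a single class: from left to right as drawn, a 1,3-dipolar cycloaddition of an azimine to an alkyne each time.

Both reactions share one alkyne: on the left-hand side of the 2-fluorophenyl member and of the phenyl member alike, its triple bond C4-C7 joins the methyl-bearing C4 to the terminal C7. Beside it stands an azimine with N5, N8 and N1 in a row. N5 carries a methyl group and is double-bonded to N8, which carries a second methyl group and a formal positive charge. N1, at the other end of the chain, carries the formal negative charge and the aryl ring. The right-hand side of each reaction is a single neutral molecule, a five-membered ring of N5, N8, N1, C4 and C7. Two bonds are new there: N5-C7 forms, and N1-C4 forms. N5-N8 drops to a single bond, and C7-C4 is drawn as a double bond where the left-hand side has a triple bond. The formal charges on N8 and N1 are gone. The one change from member to member is the aryl group on N1: 2-fluorophenyl in the 2-fluorophenyl member, phenyl in the phenyl member. On both sides of each reaction this group stands directly on N1, an atom that has a new bond on the right-hand side. The fluorine atom stands on the ring carbon next to the carbon bonded to N1, and the phenyl member has a hydrogen atom at that position.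

A difference of 1.0 kcal/mol or less is too close to call; above that, the lower reaction energy is the more negative or less positive one; the level B3LYP-D3(BJ)/def2-SVP and electronic energy are common to the four reaction energies; reactants and products keep their gas-phase structures, and the solvent model is applied to these in a single-point calculation; right-hand side less left-hand side, taken between the separate, relaxed molecules of the two sides: that is either member's reaction energy.

In the gas phase the 2-fluorophenyl member shows a reaction energy of -54.0 kcal/mol, the phenyl member one of -63.9 kcal/mol, so that the phenyl member lies 9.9 kcal/mol lower.

The reaction energies in a conductor-like polarizable continuum model of toluene are -50.7 kcal/mol (the 2-fluorophenyl member) and -59.1 kcal/mol (the phenyl member); the two differ by 8.4 kcal/mol, with the phenyl member the lower.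

Subtracting the 2-fluorophenyl member's reaction energy from the phenyl member's gives the energy of a formal exchange: the phenyl member's reaction forwards, the 2-fluorophenyl member's backwards.

From the gas phase to the conductor-like model of toluene, +3.3 kcal/mol is the shift of the 2-fluorophenyl member's reaction energy and +4.8 kcal/mol that of the phenyl member's; that takes the difference from -9.9 kcal/mol to -8.4 kcal/mol: a change of 1.5 kcal/mol.

For this class the count runs over 570 pairs, which draw on 377 reactions: by size, reaction energies shift by 3.7 kcal/mol in the median and differences change by 0.8 kcal/mol; eight in ten differences change by no more than 1.7 kcal/mol; 447 pairs can be ranked in the gas phase, and in the conductor-like model of toluene the ranking is unchanged in 423, reversed in none and lost, as too close, in 24; that count includes this pair.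

If the pair is a new one of this class, the difference in the gas phase is kept as the estimate in the conductor-like model of toluene, with 1.7 kcal/mol either way covering eight cases out of ten; in 423 of the 447 ranked pairs the lower member stays the same; one reaction energy alone shifts by 3.7 kcal/mol in the median, at least double the 0.8 kcal/mol of a difference; what is measured is the change of medium, not the error of the continuum model.

In this pair the difference changes by 1.5 kcal/mol, within the rule's 1.7 kcal/mol; the phenyl member stays the lower member, in the gas phase and in the conductor-like model of toluene.

How often such an estimate holds was counted on some computed cases of the class; for further cases it may hold less often.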